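This thiosulfinate offers a compact case, and the reading begins with the groups around its reacting atoms. In `CC(C)[S@:3](=[O:2])[S:5][CH2:9]c1ccc(Cl)cc1`, S3 bears an isopropyl group, is drawn with a double bond to O2, and is joined by a single bond to S5. S5 in turn is bonded to C9, a benzylic carbon that carries H9, another hydrogen and a phenyl ring with a chlorine para to C9. The reaction as drawn is `CC(C)[S@:3](=[O:2])[S:5][CH2:9]c1ccc(Cl)cc1>>CC(C)[S:3][OH:2].Clc1ccc([CH:9]=[S:5])cc1`.

As drawn, from left to right, this step is a syn elimination of a thiosulfinate over five centres, giving a thiocarbonyl compound and a sulfenic acid.

The right-hand side holds `CC(C)[S:3][OH:2]` and `[S:5]=[CH:9]c1ccc(Cl)cc1`. Comparing the two sides, H9-O2 forms, H9-C9 breaks and S5-S3 breaks. C9-S5 rises to a double bond, and S3-O2 drops to a single bond. Counting along O2, S3, S5, C9 and H9 gives five atoms, so the hydrogen moves within a ring of five atoms. The drawing settles which atoms are connected at each end and leaves the course of the path open.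

What follows is electronic energy at B3LYP-D3(BJ)/def2-SVP in the gas phase, with each barrier counted from the minimum at the reactant end of the path, wherever nothing else is named. The charges are IAO charges and the bond orders are of Wiberg's kind, in the IAO basis. The path runs in one stage.

Where on that path does the transition state lie? The transition state is reached at 46% of the stretch of the path in which the bonds change. The atoms to look at there are H9, with its two partners O2 and C9, and the pair S3 and S5. In the calculation, once 46% of the stretch of the path in which the bonds change lies behind, the electronic energy at B3LYP-D3(BJ)/def2-SVP in the gas phase has come to 14.5 kcal/mol above the minimum at the reactant end of the path; H9-O2 measures 1.23 Å (bond order 0.45), H9-C9 measures 1.37 Å (0.43), S5-S3 measures 2.55 Å (0.45).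

How high is the barrier? The calculation gives a barrier of 14.5 kcal/mol at B3LYP-D3(BJ)/def2-SVP in the gas phase, in electronic energy, above the minimum at the reactant end of the path. Beside it stands a barrier of 24.6 kcal/mol at ωB97M-V/def2-TZVP//B3LYP-D3(BJ)/def2-SVP in the gas phase, in electronic energy, above the minimum at the reactant end of the path.

How far have the three forming and breaking bonds come at the transition state? The three forming and breaking bonds have made 51% of their change in bond order at the transition state, on average: by that measure (under 40% early, over 60% late) it is central; where it lies on the way, in per cent of the stretch, is another measure.

Do the two bonds to H9 change together or one after the other? Along the path H9-C9 and H9-O2 change together, and H9-C9 and H9-O2 are about equally far along at the transition state.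

And where on the path does the sulfur-sulfur bond reach the middle of its change? S5-S3 has made half of its change by 47% of the stretch of the path in which the bonds change.

Attention now turns to H9-O2, H9-C9 and S5-S3 on the product side of the transition state. On the computed path, once 73% of the stretch of the path in which the bonds change lies behind, the electronic energy at B3LYP-D3(BJ)/def2-SVP in the gas phase has come to 8.3 kcal/mol above the minimum at the reactant end of the path; H9-O2 measures 1.00 Å (bond order 0.75), H9-C9 measures 1.81 Å (0.11), S5-S3 measures 2.67 Å (0.24).

At 73% of that stretch the path is not yet at its end: the energy there lies 3.6 kcal/mol above the minimum at the product end of the path. The calculation finds a reaction energy of 4.7 kcal/mol at B3LYP-D3(BJ)/def2-SVP in the gas phase, in electronic energy, between the minima at the two ends of the path. Oxidised sulfur needs a larger basis than def2-SVP. On the same geometries the more reliable ωB97M-V/def2-TZVP gives this step a reaction energy of +14.8 kcal/mol.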